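`CC/[N+:3]([O-:2])=[CH:5]/c1ccccc1.CS[C:1]#[CH:8]`

Bonds to make: C5-C8 and O2-C1, two new links between the partners, and no bond has to break outright in `CC/[N+:3]([O-:2])=[CH:5]/c1ccccc1.CS[C:1]#[CH:8]>>CC[N:3]1[O:2][C:1](SC)=[CH:8][C@H:5]1c1ccccc1`.

The step drawn here, read from left to right, is a 1,3-dipolar cycloaddition of a nitrone to an alkyne.

Reading the left side. N3 carries the ethyl group and the formal plus charge, O2 is bonded to N3 and has the formal minus charge, and C5 is double-bonded to N3 and bears the phenyl ring and one hydrogen. In the other partner C1 and C8 share the triple bond; C1 bears the sulfur of the methylsulfanyl group, and C8 is the terminal carbon with its hydrogen.

Reading the right side. N3, O2, C1, C8 and C5 make up a five-membered ring. C5 is now a saturated carbon carrying the phenyl ring, its hydrogen, N3 and C8. C1 holds O2, the sulfur and a double bond to C8. N3 keeps the ethyl group and stays bonded to O2, and both formal charges are gone. C5-N3 drops to a single bond. C8-C1 is drawn triple on the left and double on the right. Each new bond joins atoms from different partners: C5 and O2 come from the nitrone, C8 and C1 from the other molecule.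

What I want from the calculation is the path itself, read through the two forming bonds. Bond orders are Wiberg bond orders in the IAO basis and charges are IAO charges. Here the level is B3LYP-D3(BJ)/def2-SVP in the gas phase, energies are told in electronic energy and a barrier is measured from the complex of the two partners, save where something else is named.

Atoms to watch from here on: C5 with C8, and O2 with C1. 1% of the way along the stretch of the path in which the bonds change, the electronic energy at B3LYP-D3(BJ)/def2-SVP in the gas phase lies 10.2 kcal/mol above the complex of the two partners; C5-C8 measures 2.61 Å (bond order 0.05), O2-C1 measures 2.60 Å (0.05).

Where does the transition state lie? The transition state comes at 40% of the stretch of the path in which the bonds change. How high does the path stand at that point? In the calculation the answer is a 20.3 kcal/mol barrier at B3LYP-D3(BJ)/def2-SVP in the gas phase, in electronic energy, above the complex of the two partners. Beside it goes a 22.7 kcal/mol barrier at ωB97M-V/def2-TZVP//B3LYP-D3(BJ)/def2-SVP in the gas phase, in electronic energy, above the complex of the two partners. Is this transition state early or late? At the transition state the two forming bonds stand, on average, at 33% of their change in bond order; under 40% counts as early and over 60% as late, so it is early; the per cent of the stretch measures something else, the place on the way. The path has a single stage.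

Then C5 with C8 and O2 with C1 once more. 51% of the way along the stretch of the path in which the bonds change, the electronic energy at B3LYP-D3(BJ)/def2-SVP in the gas phase lies 17.9 kcal/mol above the complex of the two partners; C5-C8 measures 1.93 Å (bond order 0.58), O2-C1 measures 2.10 Å (0.42). At 51% of that stretch the path is not yet at its end: the energy there lies 50.2 kcal/mol above the minimum at the product end of the path. The calculation gives a -32.3 kcal/mol reaction energy at B3LYP-D3(BJ)/def2-SVP in the gas phase, in electronic energy, between the minima at the two ends of the path.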